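One bond forms and three break in `N#Cc1ccc(-c2cc[c:8](-[c:1]3[n:9][o:2][c:3](=O)[o:5]3)s2)cc1>>N#Cc1ccc(-c2cc[c:8]([N:9]=[C:1]=[O:5])s2)cc1.O=[C:3]=[O:2]`: C8-N9 forms, while C8-C1, N9-O2 and C3-O5 break. So C8 moves from C1 to N9. C1-O5 rises to a double bond, and O2-C3 rises to a double bond. C1 stays joined to N9 and O5, and C3 departs with O2 as a small molecule of its own.

The step drawn here, read from left to right, is a loss of carbon dioxide from a dioxazolone to an isocyanate (the Lossen type).

How high is the barrier to all of this, and does that question have one answer or several? Which kind of energy is being quoted, and from which starting point?

For the count that comes next, unless something else is named, barriers are counted from the reactant at its lowest located minimum and given in electronic energy, in the gas phase, at ωB97M-V/def2-TZVP//B3LYP-D3(BJ)/def2-SVP. The calculation finds a 44.1 kcal/mol barrier in electronic energy above the reactant at its lowest located minimum at ωB97M-V/def2-TZVP//B3LYP-D3(BJ)/def2-SVP in the gas phase.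

What becomes of that figure once the molecule is allowed its vibrations? With the zero-point energy in the count, the saddle point stands at a 41.1 kcal/mol barrier in electronic energy with zero-point energy above the reactant at its lowest located minimum at ωB97M-V/def2-TZVP//B3LYP-D3(BJ)/def2-SVP in the gas phase. Going from electronic energy to electronic energy with zero-point energy at B3LYP-D3(BJ)/def2-SVP in the gas phase lowers the barrier, counted from the reactant at its lowest located minimum, by 3.0 kcal/mol.

Enthalpy is the next kind of energy. The enthalpy of activation is the difference in enthalpy between the transition state and the reactant, which takes in the zero-point and thermal energies of both. For this step the count comes out as a 41.8 kcal/mol barrier in enthalpy above the reactant at its lowest located minimum at ωB97M-V/def2-TZVP//B3LYP-D3(BJ)/def2-SVP in the gas phase. Going from electronic energy to enthalpy at B3LYP-D3(BJ)/def2-SVP in the gas phase lowers the barrier, counted from the reactant at its lowest located minimum, by 2.3 kcal/mol.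

Where does free energy place the same saddle point? The harmonic treatment of the vibrations gives a 40.0 kcal/mol barrier in free energy (harmonic, 1 atm) above the reactant at its lowest located minimum at ωB97M-V/def2-TZVP//B3LYP-D3(BJ)/def2-SVP in the gas phase. Going from electronic energy to free energy (harmonic, 1 atm) at B3LYP-D3(BJ)/def2-SVP in the gas phase lowers the barrier, counted from the reactant at its lowest located minimum, by 4.1 kcal/mol.

Does the treatment of the low modes change that answer? Handling them after Grimme gives a 40.3 kcal/mol barrier in free energy (low modes after Grimme, 1 atm) above the reactant at its lowest located minimum at ωB97M-V/def2-TZVP//B3LYP-D3(BJ)/def2-SVP in the gas phase. Going from electronic energy to free energy (low modes after Grimme, 1 atm) at B3LYP-D3(BJ)/def2-SVP in the gas phase lowers the barrier, counted from the reactant at its lowest located minimum, by 3.8 kcal/mol.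

The standard state is the last item on this line. The harmonic free energy with the other standard state stands as a 40.0 kcal/mol barrier in free energy (harmonic, 1 M) above the reactant at its lowest located minimum at ωB97M-V/def2-TZVP//B3LYP-D3(BJ)/def2-SVP in the gas phase. With the low modes after Grimme, that change of standard state gives a 40.3 kcal/mol barrier in free energy (low modes after Grimme, 1 M) above the reactant at its lowest located minimum at ωB97M-V/def2-TZVP//B3LYP-D3(BJ)/def2-SVP in the gas phase.

From where is all of this counted? One molecule enters the step, so no complex of two partners comes into it. Every barrier so far starts from the reactant at its lowest located minimum. The minimum at the reactant end of the path is a starting point of its own, and from there the calculation reaches a 43.4 kcal/mol barrier in electronic energy above the minimum at the reactant end of the path at ωB97M-V/def2-TZVP//B3LYP-D3(BJ)/def2-SVP in the gas phase.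

Where does the step lead? It ends at `N#Cc1ccc(-c2ccc(N=C=O)s2)cc1` and `O=C=O`.

The step has a reaction energy that comes to -39.5 kcal/mol in electronic energy between the minima at the two ends of the path at ωB97M-V/def2-TZVP//B3LYP-D3(BJ)/def2-SVP in the gas phase.

It also has a reaction energy that comes to -44.7 kcal/mol in electronic energy between the minima at the two ends of the path at B3LYP-D3(BJ)/def2-SVP in the gas phase.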